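Which bonds have to be made and which given up, and between which labelled atoms? You read them off the step as drawn: `O=[C:9]=[CH:3]Cl.C[C:6]1=[CH:5]C1>>C[C@:6]12C[C@H:5]1[C@H:3](Cl)[C:9]2=O`. The step drawn here, read from left to right, is a [2+2] cycloaddition of a ketene with an alkene to a cyclobutanone. What do you have on the left? Two molecules. The ketene `O=[C:9]=[CH:3]Cl` has its double bond between carbons at C3 and C9, with the oxygen on C9 and a chlorine and a hydrogen on C3. The alkene `C[C:6]1=[CH:5]C1` is a three-membered ring with its double bond between C6 and C5, a methyl group on C6 and a hydrogen on C5. And on the right? One molecule, `C[C@:6]12C[C@H:5]1[C@H:3](Cl)[C:9]2=O`, in which a four-membered ring and a three-membered ring share one edge. Which bonds are new? C3-C5 forms, and C9-C6 forms. Which are gone? The double bond C3-C9 drops to a single bond, and so does the double bond C6-C5. The product is drawn with a defined configuration at C3, C5 and C6. A reaction energy here is the product side's energy less the reactant side's, taken between the separate, relaxed molecules of the two sides; throughout this class two molecules become one; energies, geometries and harmonic frequencies alike come from B3LYP-D3(BJ)/def2-SVP, gas phase. This step has an electronic reaction energy of -58.4 kcal/mol; with zero-point energy it stands at -53.7 kcal/mol: a correction of +4.7 kcal/mol. The correction is a change in zero-point energy, the energy that every vibration keeps even at absolute zero: where two molecules join, part of their translation and rotation turns into new vibrations, which add to the product side's zero-point energy. Whatever the class, over 22,029 computed steps in which two molecules become one, the largest with 28 non-hydrogen atoms, the middle one of the corrections is +4.5 kcal/mol; four in five stay between +3.4 kcal/mol and +5.6 kcal/mol; where no class is known, add 4.5 kcal/mol to the electronic reaction energy and keep a margin of 1.1 kcal/mol. That count is mostly of cycloadditions, though, and a whole class of any kind can lie outside its margin. Within the class, over 85 counted steps, the correction has its median at +4.1 kcal/mol; +3.5 kcal/mol to +5.0 kcal/mol holds four of five; this step lies inside that range. The class's rule gives a further step's reaction energy with zero-point energy as its electronic reaction energy plus 4.1 kcal/mol, give or take 0.9 kcal/mol, that range's farthest reach from its median; the margins told here describe the correction's spread, not the reaction energy's accuracy. The coarser rule, worked on this step, gives -53.9 kcal/mol where the calculation has -53.7 kcal/mol: 0.2 kcal/mol apart, inside the coarser rule's margin of 1.1 kcal/mol. Worked with the class's median, -58.4 kcal/mol plus 4.1 kcal/mol comes to -54.3 kcal/mol, 0.6 kcal/mol from the computed -53.7 kcal/mol, inside the class's margin of 0.9 kcal/mol; of the two the rule by the count of molecules lands nearer.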